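Take nothing on trust, and begin with the drawing. The reaction as drawn is `C/[N+:8]([CH2-:2])=[CH:3]/C.COC[CH:4]=[CH2:9]>>COC[C@H:4]1[CH2:2][N:8](C)[C@@H:3](C)[CH2:9]1`. In the ylide, N8 carries a methyl group and the formal positive charge; it is bonded to the methylene end C2, which holds the formal negative charge, and by a double bond to C3, which carries a methyl group and one hydrogen. In the alkene, C4 carries the methoxymethyl group and one hydrogen, and it is doubly bonded to C9, a methylene end with no substituent. As drawn, from left to right, this step is a 1,3-dipolar cycloaddition of an azomethine ylide to an alkene.

Now the bookkeeping, checked atom by atom. C3 must bond to C9 and C2 must bond to C4: C3-C9 forms and C2-C4 forms. C3-N8 drops to a single bond, and C9-C4 drops to a single bond. The product as drawn is a saturated ring of five atoms, N8, C3, C9, C4 and C2, with a methyl group on N8, a methyl group on C3 and the methoxymethyl group on C4. In that ring C9 stands between C3 and C4. The calculated path is the exo one, with the methoxymethyl group on C4 as the reference group.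

A drawing gives no heights; those come from the calculation. Here the level is B3LYP-D3(BJ)/def2-SVP in the gas phase, energies are told in electronic energy and a barrier is measured from the complex of the two partners, save where something else is named. Likewise, by bond order is meant the Wiberg bond order in the IAO basis.

Where does the transition state for closing C3-C9 and C2-C4 lie? The transition state is reached at 34% of the stretch of the path in which the bonds change. And how high is it? The computed climb is a 3.0 kcal/mol barrier at B3LYP-D3(BJ)/def2-SVP in the gas phase, in electronic energy, above the complex of the two partners. Beside it stands a 4.9 kcal/mol barrier at ωB97M-V/def2-TZVP//B3LYP-D3(BJ)/def2-SVP in the gas phase, in electronic energy, above the complex of the two partners. How far have the bond changes come there? Judged by how far the bond changes have come at the transition state, 23% on average (under 40% early, over 60% late), the transition state is early; the per cent of the stretch says where it lies on the way, which is another measure. Does either new bond, C3-C9 or C2-C4, stand in front there? C3-C9 and C2-C4 are about equally far along at the transition state.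

What separates C3 from C9, and C2 from C4, at the next point worth checking? 52% into the stretch of the path in which the bonds change, the electronic energy at B3LYP-D3(BJ)/def2-SVP in the gas phase stands at 0.5 kcal/mol below the complex of the two partners; C3-C9 is 2.27 Å long (bond order 0.47), C2-C4 is 2.26 Å long (0.47). Could one of these two bonds, C3-C9 or C2-C4, run in front of the other somewhere on the path? Along the path C3-C9 and C2-C4 change together. Where exactly does each stand half changed? C3-C9 is half changed at 54% of the stretch of the path in which the bonds change, and C2-C4 is half changed at 54% of that stretch. The path runs in one stage.

What do C3-C9 and C2-C4 look like one more point along? 99% into the stretch of the path in which the bonds change, the electronic energy at B3LYP-D3(BJ)/def2-SVP in the gas phase stands at 48.4 kcal/mol below the complex of the two partners; C3-C9 is 1.71 Å long (bond order 0.92), C2-C4 is 1.70 Å long (0.92). The path goes on beyond the point at 99% of that stretch: the energy there is still 9.9 kcal/mol above the minimum at the product end of the path. The calculation assigns the step a -58.3 kcal/mol reaction energy at B3LYP-D3(BJ)/def2-SVP in the gas phase, in electronic energy, between the minima at the two ends of the path.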